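Question: how high is the barrier for the double hydrogen transfer `C[CH:2](O)[NH2:9].[H]/[N:5]=[N:7]/[H]>>[H]/[N:9]=[C:2](\C)O.[NH2:5][NH2:7]`, and what does its transition state look like?

On seeing the structures, the forecaster thought of a transfer hydrogenation in which one molecule hands two hydrogens to the nitrogen-nitrogen double bond of the other. The forecaster reasoned that the hydroxyl group on the donor carbon should make the hydrogen on that carbon more willing to leave. It reasoned that stretching two bonds at once should be costly, and that the acceptor would also have to present both nitrogens to the donor. The barrier was expected to be set by these two demands. The forecaster judged that the reaction should release some energy overall, so that the transition state would stand near the middle of the path. The forming bond from nitrogen to the carbon's hydrogen was expected to be still long there, and the breaking bond from the amino nitrogen to its hydrogen was expected to be stretched only a little from its normal length.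

Now the structures as drawn. In the naming used from here on, partner A is `C[CH:2]([NH2:9])O`, which bears C2, H9, H2 and N9, and partner B is `[H]/[N:5]=[N:7]/[H]`, which bears N5 and N7. C2 carries a methyl group, a hydroxyl group, the hydrogen H2 and the amino nitrogen N9, which in turn carries H9. C2-H2 breaks and N7-H2 forms. N9-H9 breaks and N5-H9 forms. C2-N9 rises to a double bond, and N7-N5 drops to a single bond. The products are `[H]/[N:9]=[C:2](\C)O` and `[NH2:5][NH2:7]`. The reacting atoms C2, H2, N7, N5, H9 and N9 close a ring of six atoms at the transition state, and the calculation finds that the path has a single stage.

The geometry comes next. In partner A the calculation gives C2-H2 at 1.11 Å at the reactant end of the path and N9-H9 at 1.02 Å. At the saddle point it gives 1.23 Å for N7-H2 and 1.47 Å for N5-H9 and 1.43 Å for C2-H2 and 1.15 Å for N9-H9 at the transition state. On the two new bonds to hydrogen, N7-H2 at the transition state, 1.23 Å, is shorter than N5-H9, 1.47 Å.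

How far has each bond gone? For what follows, the bond orders are of Wiberg's kind, in the IAO basis and the charges are IAO charges. On the carbon side the calculation finds that C2-H2 has made 61% of its change in bond order at the transition state and that N7-H2 has made 59% of its change in bond order. On the nitrogen side, N9-H9 has made 31% of its change in bond order, and N5-H9 has made 32% of its change in bond order. Between the two breaking bonds, at the transition state, C2-H2 is further along than N9-H9. Over the whole ring, on average the four forming and breaking bonds stand at 46% of their change in bond order at the transition state. The two skeleton bonds of the ring appear as C2-N9 with a bond order of 1.27 and N7-N5 with a bond order of 1.38. Charge passes between the molecules as well: by the calculation, partner A has given up 0.24 e of charge at the transition state.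

Now the energies. As a convention, energies are given in electronic energy at B3LYP-D3(BJ)/def2-SVP in the gas phase, unless something else is named, and a barrier is counted from the separated molecules. For the frontier orbitals of the two molecules the calculation finds that the gap from the HOMO of partner A to the LUMO of partner B, 5.3 eV, is smaller than the gap from the HOMO of partner B to the LUMO of partner A, 7.8 eV. The calculation splits the climb into the cost of bending each partner and what the bent partners get back from each other: the 37.0 kcal/mol of electronic energy to distort partner A, the 6.2 kcal/mol of electronic energy to distort partner B and the electronic interaction energy of -24.7 kcal/mol between them add up to the barrier of 18.5 kcal/mol in electronic energy above the separated molecules at B3LYP-D3(BJ)/def2-SVP in the gas phase. For the reaction as a whole it gives a reaction energy of -14.8 kcal/mol in electronic energy between the separate, relaxed molecules of the two sides at B3LYP-D3(BJ)/def2-SVP in the gas phase.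

The verdicts, item by item. On the height of the climb: the blind forecast of 34.0 kcal/mol for the barrier in electronic energy above the separated molecules at B3LYP-D3(BJ)/def2-SVP in the gas phase came out 15.5 kcal/mol too high. On the place of the saddle point along the path: the blind forecast that the transition state would be central holds: this is a central transition state. On the forming bond to H2: the blind forecast of 1.35 Å for N7-H2 at the transition state came out 0.12 Å too long, which counts as a hit. On the breaking bond to H9: the forecast of 1.15 Å for N9-H9 came out exactly right, which counts as a hit. B3LYP-D3(BJ)/def2-SVP puts this step's barrier too low: on the same geometries ωB97M-V/def2-TZVP gives 32.6 kcal/mol.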